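`C[C@H:8]1[CH:9]=[C:6](c2cccc(Cl)c2)[CH2:5][N:7]=[N:1]1>>C/[CH:8]=[CH:9]\[C:6](c1cccc(Cl)c1)=[CH2:5].[N:7]#[N:1]`

`C[C@@H:8]1[CH:9]=[C:6](C(=O)C(F)(F)F)[CH2:5][N:7]=[N:1]1>>C/[CH:8]=[CH:9]\[C:6](C(=O)C(F)(F)F)=[CH2:5].[N:7]#[N:1]`

Read from left to right, both reactions drawn here are of one class: each is a retro-Diels-Alder loss of dinitrogen from a 3,6-dihydropyridazine to a diene.

The one change is the group on C6: the 3-chlorophenyl member carries a benzene ring with a chlorine at its meta position, and the trifluoroacetyl member carries a ketone carbonyl bonded to a trifluoromethyl group. Each starting molecule is a six-membered ring with two neighbouring nitrogens joined by a double bond. Going round the ring, C8 bears a methyl group and is bonded to N1 and C9; C9 is double-bonded to C6; C6 is bonded to C5; C5 is a methylene bonded to N7; and N7 is double-bonded to N1. The reaction is the same in both members. C8-N1 breaks and C5-N7 breaks, and no new link between atoms forms. C8-C9 rises to a double bond, C6-C5 rises to a double bond, C9-C6 drops to a single bond, and N7-N1 becomes a triple bond. The changed group stands on C6, next to C5, one end of the breaking C5-N7 bond. The products are dinitrogen, from N1 and N7, and an open-chain diene with its double bonds at C6-C5 and C8-C9, the methyl group on C8 and the changed group on C6.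

The energies at both levels rest on the geometries optimised at B3LYP-D3(BJ)/def2-SVP; the kind of energy and the medium stay the same throughout: electronic energy, in the gas phase; no lower barrier is named where the two lie within 1.0 kcal/mol; either member's barrier starts from the reactant at its lowest located minimum.

For the 3-chlorophenyl member the barrier at B3LYP/def2-SVP is 14.6 kcal/mol, for the trifluoroacetyl member it is 12.4 kcal/mol; between the two lies a gap of 2.2 kcal/mol, the trifluoroacetyl member being the lower.

At B3LYP-D3(BJ)/def2-SVP, the 3-chlorophenyl member has a barrier of 13.9 kcal/mol and the trifluoroacetyl member one of 12.0 kcal/mol; between the two lies a gap of 1.9 kcal/mol, the trifluoroacetyl member being the lower.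

Between B3LYP/def2-SVP and B3LYP-D3(BJ)/def2-SVP the two barriers move by -0.7 kcal/mol (the 3-chlorophenyl member) and -0.4 kcal/mol (the trifluoroacetyl member); with its sign, as the trifluoroacetyl member's barrier less the 3-chlorophenyl member's, the gap reads -2.2 kcal/mol and then -1.9 kcal/mol: a move of 0.3 kcal/mol.

Across 315 counted pairs of 253 reactions in this class, the median size of a barrier's move is 0.4 kcal/mol, that of a gap's move 0.3 kcal/mol; 0.8 kcal/mol or less holds for eight of ten gaps; among the 159 pairs with a called gap at B3LYP/def2-SVP the order is the same at B3LYP-D3(BJ)/def2-SVP for 128, the other way round for 1 and too close to call for 30; this pair is one of those counted.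

Turning to a further pair of the class, the gap at B3LYP-D3(BJ)/def2-SVP is estimated as the gap at B3LYP/def2-SVP, plus or minus 0.8 kcal/mol in eight cases of ten; the barriers themselves move somewhat further: 0.4 kcal/mol in the median against 0.3 kcal/mol, less than twice as far; none of these numbers says how accurate either level is.

The gap of this pair moves by 0.3 kcal/mol, which lies within the 0.8 kcal/mol of eight in ten; the pair's order holds: the trifluoroacetyl member has the lower barrier at B3LYP/def2-SVP and at B3LYP-D3(BJ)/def2-SVP.

How often such an estimate holds was counted on some computed cases of the class; for further cases it may hold less often.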